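The case under discussion is `C[Si](C)(C)O[C:8]1=[CH:3][CH2:1]O[CH2:9]1>>C[Si](C)(C)O[c:8]1[cH:3][cH:1]o[cH:9]1.[H][H]`, and the drawing already shows which groups stand where. C1 and C9 are methylene carbons, and both are bonded to the ring oxygen. C1 carries H1 and C9 carries H9, and each of these carbons keeps one other hydrogen in the product. C1 and C9 share no bond; the ring oxygen joins them. C8, next to C9, bears the trimethylsilyloxy group: an oxygen that links the ring to a silicon with three methyl groups. C3, next to C1, bears one hydrogen and is doubly bonded to C8.

Read as a whole, the reactant `C[Si](C)(C)OC1=CCOC1` is a five-membered ring of four carbons and one oxygen, with one carbon-carbon double bond and a silyl ether on one of its alkene carbons. The products are `C[Si](C)(C)Oc1ccoc1`, a furan that retains the silyl ether, and dihydrogen, `[H][H]`.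

The two sides of the arrow fix what must change. H1-C1 breaks and C9-H9 breaks. H1-H9 forms, so the two departing hydrogens end up bonded to each other. Along the carbon chain of the ring, C3-C8 drops to a single bond, C1-C3 rises to a double bond and C8-C9 rises to a double bond. The chain C1, C3, C8, C9 thus reads double, single, double in the product. No atom bears a formal charge on either side of the arrow. In the calculation these changes make up one step, with one saddle point between the reactant and the two products.

Energies are electronic, at B3LYP-D3(BJ)/def2-SVP; the barrier is counted from the minimum at the reactant end of the path; each number in a solvent rests on single points at the gas-phase geometries and is set against the gas phase; 0.5 kcal/mol or less counts as about the same. The calculation gives this step a barrier of 52.8 kcal/mol in the gas phase. The conductor-like model lowers the barrier by 0.1 kcal/mol in acetonitrile and leaves it unchanged to the tenth of a kcal/mol in toluene: both count as about the same as in the gas phase. SMD lowers the barrier by 0.1 kcal/mol in acetonitrile and raises it by 0.2 kcal/mol in toluene: both count as about the same as in the gas phase. Which of the two continuum models is used, the conductor-like one or SMD, moves the barrier by no more than 0.5 kcal/mol for either solvent. Charges are IAO charges. The named atoms are the ring carbons C1, C9, C3 and C8 and the departing hydrogens H1 and H9, and at them H1-C1 and C9-H9 break, H1-H9 forms, C1-C3 and C8-C9 gain double-bond character, and C3-C8 drops to a single bond. Signs aside, the named atoms bear 0.26 e less charge at the transition state than at the reactant end of the path. In every 100 steps computed alike whose named atoms bear over 0.10 e less charge, signs aside, at the transition state, acetonitrile in the conductor-like model lowers the barrier in 31, raises it in 34 and leaves it about the same in 35: this step belongs to the 35 with about the same barrier; in SMD acetonitrile leaves this step's barrier about the same.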